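Picture a forecaster who sees the structures, the bonds that change, the level, the medium and the question asked, and who sees no number of the calculation at all. Stand in that same place with me and look at the step: `C[C:6](=[O:4])/[CH:8]=[CH:2]\[O:3][C:9](=O)c1cccc(F)c1>>C/[C:6]([O:4][C:9](=O)c1cccc(F)c1)=[CH:8]/[CH:2]=[O:3]`. The step drawn here, read from left to right, is a 1,5-shift of an acyl group between the two oxygens of an enol ester of a 1,3-dicarbonyl compound.

What can you read off the drawing? Start with C9, the carbonyl carbon of the acyl group, which also bears a benzene ring with a fluorine on it. On the left C9 is bonded to O3, and on the right it is bonded to O4. O4-C9 forms and O3-C9 breaks. Now walk along the chain that links the two oxygens. On the left O3 sits on C2, C2 is double-bonded to C8, C8 is joined to C6, and C6 holds O4 as a ketone oxygen beside a methyl group. The chain has to answer the move of the acyl group. C6-C8 rises to a double bond and C8-C2 drops to a single bond. O4-C6 drops to a single bond and C2-O3 rises to a double bond. On the right you therefore have an aldehyde at C2, and C6 now carries the ester oxygen.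

What would you make of that with no computer at hand? The forecaster reasoned that the double bond would hold O3 and O4 on the same side. It pictured O4, C6, C8, C2, O3 and C9 closing into a cyclic arrangement that would share C9 between the two oxygens. O4 should attack C9 with a lone pair as O3-C9 would lengthen. How high should that cost be? The forecaster argued that the transfer would need no separation of charge, and it guessed a barrier from that. And the shape of the transition state? The forecaster expected C9 to sit roughly symmetrically between the two oxygens. Both partial bonds would then be of like length, and the transition state should be central.

Now turn to the calculation. The transition state carries a single imaginary frequency of 405i cm-1. How does that motion divide between the two bonds at C9? O4-C9 makes up 46% of the stretching of the two forming and breaking bonds in the imaginary mode, and O3-C9 makes up 54% of the stretching of the two forming and breaking bonds in the imaginary mode. How many stages does the path have? Along the path the bonds change in one stage, and along the path O3-C9 and O4-C9 change together.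

Take the lengths one bond at a time. You begin with O3-C9 at 1.39 Å at the reactant end of the path. Next comes O3-C9 at 1.75 Å at the transition state. The forecast of 2.00 Å for O3-C9 is 0.25 Å longer than the calculated value. The incoming oxygen gives O4-C9 at 1.75 Å. The forecast of 1.92 Å for O4-C9 is 0.17 Å longer than the calculated value. The path then ends with O4-C9 at 1.38 Å at the product end of the path.

Lengths are one measure of a bond, and bond orders are another. Bond orders are Wiberg bond orders in the IAO basis and charges are IAO charges. Along the chain you read C6-C8 with a bond order of 1.33 at the transition state and C2-O3 with a bond order of 1.43. You also read O4-C6 with a bond order of 1.41 and C8-C2 with a bond order of 1.40. At C9 itself the optimised structure has O4-C9 with a bond order of 0.47 and O3-C9 with a bond order of 0.47. How far have these two come? O4-C9 has made 47% of its change in bond order, and O3-C9 has made 52% of its change in bond order. The two forming and breaking bonds have made 49% of their change in bond order on average. The blind forecast that the transition state would be central holds: the transition state is central.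

What remains is the energy. Energies are given in electronic energy at B3LYP-D3(BJ)/def2-SVP in the gas phase, unless something else is named, and a barrier is counted from the reactant at its lowest located minimum. For the whole step you get a reaction energy of 3.6 kcal/mol in electronic energy between the separate, relaxed molecules of the two sides at B3LYP-D3(BJ)/def2-SVP in the gas phase. And how high is the pass? The calculation arrives at a barrier in electronic energy above the reactant at its lowest located minimum at B3LYP-D3(BJ)/def2-SVP in the gas phase that comes to 19.0 kcal/mol. The blind forecast of 26.0 kcal/mol for the barrier in electronic energy above the reactant at its lowest located minimum at B3LYP-D3(BJ)/def2-SVP in the gas phase lies 7.0 kcal/mol over the calculated value.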